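`[CH2:7]=[S+:6][O-:3].C/[CH:9]=[CH:8]\C(F)(F)F`

Five atoms make up the ring in which the bonds change: C7, S6 and O3 come from one partner, C9 and C8 from the other. The step as drawn is `[CH2:7]=[S+:6][O-:3].C/[CH:9]=[CH:8]\C(F)(F)F>>C[C@H:9]1[CH2:7][S:6][O:3][C@H:8]1C(F)(F)F`. The three-atom partner is `[CH2:7]=[S+:6][O-:3]`: C7 is the methylene end, S6 stands in the middle with the formal plus charge, and O3 is the other end with the formal minus charge. The alkene is `C/[CH:9]=[CH:8]\C(F)(F)F`: C9 carries the methyl group, C8 carries the trifluoromethyl group, and each of these two carbons keeps one hydrogen. The product `C[C@H:9]1[CH2:7][S:6][O:3][C@H:8]1C(F)(F)F` has a five-membered ring of three carbons, one sulfur and one oxygen, and the formal charges are gone. Going round that ring, C7 is bonded to S6, S6 to O3, O3 to C8, C8 to C9 and C9 back to C7.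

Two bonds form, C7-C9 and O3-C8. C7-S6 drops to a single bond, and C9-C8 drops to a single bond. So the methyl and trifluoromethyl groups end up on neighbouring ring carbons. The step drawn here, read from left to right, is a 1,3-dipolar cycloaddition of a sulfine (a thiocarbonyl oxide) to an alkene. The path followed here runs through the endo transition state, with the methyl group as the reference group. Two things stay open from the drawing alone: where that transition state lies on the path, and how high it stands.

For the numbers that come, barriers are counted from the complex of the two partners; unless something else is named they are given in electronic energy, in the gas phase, at B3LYP-D3(BJ)/def2-SVP. The bond orders are of Wiberg's kind, in the IAO basis and the charges are IAO charges. Look at C7 and C9, and at O3 and C8: at 23% of the stretch of the path in which the bonds change the electronic energy at B3LYP-D3(BJ)/def2-SVP in the gas phase is 11.9 kcal/mol above the complex of the two partners, with C7-C9 at 2.45 Å (bond order 0.16), O3-C8 at 2.38 Å (0.13). The path has a single stage.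

Where does the transition state lie? The transition state comes at 43% of the stretch of the path in which the bonds change. Judged by how far the bond changes have come, the transition state is early.

How high is that climb? The calculation finds a barrier in electronic energy above the complex of the two partners at B3LYP-D3(BJ)/def2-SVP in the gas phase that comes to 15.5 kcal/mol. Beside it stands a barrier in electronic energy above the complex of the two partners at ωB97M-V/def2-TZVP//B3LYP-D3(BJ)/def2-SVP in the gas phase that comes to 24.9 kcal/mol.

Now go back to C7-C9 and O3-C8: at 49% of the stretch of the path in which the bonds change the electronic energy at B3LYP-D3(BJ)/def2-SVP in the gas phase is 15.0 kcal/mol above the complex of the two partners, with C7-C9 at 2.11 Å (bond order 0.50), O3-C8 at 2.16 Å (0.37). The point at 49% of that stretch is not the path's end: its energy stands 52.8 kcal/mol above the minimum at the product end of the path. The step as a whole has a reaction energy of -37.8 kcal/mol in electronic energy between the minima at the two ends of the path at B3LYP-D3(BJ)/def2-SVP in the gas phase. A basis as small as def2-SVP describes oxidised sulfur poorly. B3LYP-D3(BJ)/def2-SVP puts this step's reaction energy too low: on the same geometries ωB97M-V/def2-TZVP gives -30.9 kcal/mol.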